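How high is the barrier when an iridium hydride hands its hydrogen to an aldehyde? We put the step on the board, with a dichlorophenyl pyridine aldehyde meeting an iridium amine hydride: `Clc1ccc(-c2ncccc2[CH:6]=[O:2])c(Cl)c1.[IrH+:7]<-1<-2<-3<-45(<-[NH2:1]CC[N:5]5S(=O)(c5ccc(C)cc5)=O)<-[c]5([c]1([c]4(C)[c-]3(C)[c]25C)C)C>>Clc1ccc(-c2ncccc2[CH2:6][OH:2])c(Cl)c1.[Ir+:7]<-1<-2<-3<-45(<-[c]6(C)[c]4([c-]1([c]3(C)[c]26C)C)C)[N:5](S(=O)(c1ccc(cc1)C)=O)CC[NH:1]5`. What happens here is the reduction of a carbonyl group by an iridium hydride and the amine bound beside it. An arrow in the drawing shows a ligand atom that lends electrons to the metal, and neighbouring carbons with arrows are held side-on as one unit. The neural network potential OrbMol v2 provided the coordinates and energies.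

We begin at the metal. Ir7 carries H7 as its hydride, and it holds N1 and N5, the ends of an ethane bridge that closes a ring through the metal. N1 is an amine nitrogen that still bears H1, and N5 bears a sulfonyl group with a tolyl ring on it. At the start Ir7 carries pentamethylcyclopentadienyl and a tosylated ethylenediamine. What overall charge do we assign to this complex? The charges drawn on the metal and on its ring cancel, and the complex is neutral.

Now we turn to the organic partner. C6 is the aldehyde carbon, with O2 as its carbonyl oxygen, and it sits on the pyridine ring beside the carbon that bears the dichlorophenyl group. In the drawn end, C6 and O2 belong to a primary alcohol on that same pyridine ring. As drawn, C6-H7 and O2-H1 form while Ir7-H7 and N1-H1 break.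

The drawing leaves some matters open. Do the partners stay together or drift apart? At the start and at the end the two drawn molecules form a single complex. How does the aldehyde sit against the metal? In the arrangement computed, the aromatic ring on C6 points away from the ring ligand of Ir7. How far has each hydrogen travelled at the saddle point? At the transition state the hydride lies nearer to carbon than to the metal but still bridges both, and the proton is on the move.

We follow the hydride. In the first minimum Ir7-H7 is 1.60 Å, at the transition state 1.93 Å, and C6-H7 runs from 1.23 Å in the transition state to 1.10 Å in the second minimum. Then we follow the proton. In the first minimum N1-H1 is 1.02 Å, at the saddle point 1.18 Å, and O2-H1 is 0.97 Å in the second minimum. No length is given for O2-H1 at the saddle point, where the method is less sure. What path do the hydrogens take between their atoms? The angle Ir7-H7-C6 is 134° at the saddle point, and the angle N1-H1-O2 is 161° in the transition structure. What becomes of the carbonyl? In the first minimum O2-C6 is 1.22 Å, at the transition state 1.33 Å, in the second minimum 1.41 Å. What happens around the metal? In the first minimum Ir7-N1 is 2.15 Å, at the saddle point 2.09 Å, in the second minimum 1.94 Å. At the transition state Ir7-N5 measures 2.10 Å; it is 2.12 Å in the first minimum and 2.06 Å in the second minimum.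

We come to the energies. OrbMol v2 aims to copy ωB97M-V/def2-TZVPD, and a small network trained at that level on similar steps corrected the electronic energies. Zero-point energy is left out of the electronic energies, while a hydrogen moves in this step. Barriers count from the starting form, as gas-phase electronic energy. We read a 19.7 kcal/mol barrier. One conformer and arrangement of the partners was followed, and a lower one may exist. The end lies 4.9 kcal/mol above the start. That leaves 14.8 kcal/mol for the reverse step.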